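`CS[C:3](=[S:2])[O:5][CH2:9]/[CH:8]=[CH:4]/c1cccc(Cl)c1`

Start with the groups around the reacting atoms. C3 carries a methylthio group, a double bond to the sulfur S2 and a single bond to O5. O5 holds the allylic chain at its methylene end, C9. The alkene runs from C8 to C4, and C4 bears the chlorophenyl ring. The reaction as drawn is `CS[C:3](=[S:2])[O:5][CH2:9]/[CH:8]=[CH:4]/c1cccc(Cl)c1>>CS[C:3]([S:2][C@H:4](c1cccc(Cl)c1)[CH:8]=[CH2:9])=[O:5]`. As drawn, from left to right, this step is a [3,3] rearrangement of an O-allylic thiono compound to the S-allylic thiolo compound, drawn as one step.

On the right-hand side, S2 sits on C4, and C4 keeps the chlorophenyl ring and gains a vinyl group as its neighbour. The methylthio group stays on C3. Reading across the arrow, S2-C4 forms and O5-C9 breaks. C3-O5 rises to a double bond and S2-C3 drops to a single bond. C9-C8 rises to a double bond and C8-C4 drops to a single bond. At the saddle point, S2, C3, O5, C9, C8 and C4 make up a ring of six atoms in a boat shape.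

How high is the climb to that saddle point? And what number do I get for each kind of energy I might quote?

For a start, what follows is electronic energy at ωB97M-V/def2-TZVP on geometries from B3LYP-D3(BJ)/def2-SVP in the gas phase, with each barrier counted from the reactant at its lowest located minimum, wherever nothing else is named. The calculation places the saddle point at a barrier of 29.9 kcal/mol in electronic energy above the reactant at its lowest located minimum at ωB97M-V/def2-TZVP//B3LYP-D3(BJ)/def2-SVP in the gas phase. Adding zero-point energy gives a barrier of 28.1 kcal/mol in electronic energy with zero-point energy above the reactant at its lowest located minimum at ωB97M-V/def2-TZVP//B3LYP-D3(BJ)/def2-SVP in the gas phase. For enthalpy, the step has a barrier of 28.0 kcal/mol in enthalpy above the reactant at its lowest located minimum at ωB97M-V/def2-TZVP//B3LYP-D3(BJ)/def2-SVP in the gas phase.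

The free energy of activation is the difference in free energy between the saddle point and the reactant, the term that fixes the rate constant of a step. The step shows a barrier of 29.5 kcal/mol in free energy (harmonic, 1 atm) above the reactant at its lowest located minimum at ωB97M-V/def2-TZVP//B3LYP-D3(BJ)/def2-SVP in the gas phase. A different handling of the low modes gives a barrier of 29.0 kcal/mol in free energy (low modes after Grimme, 1 atm) above the reactant at its lowest located minimum at ωB97M-V/def2-TZVP//B3LYP-D3(BJ)/def2-SVP in the gas phase. A change of standard state then gives a barrier of 29.0 kcal/mol in free energy (low modes after Grimme, 1 M) above the reactant at its lowest located minimum at ωB97M-V/def2-TZVP//B3LYP-D3(BJ)/def2-SVP in the gas phase.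

Where does the step lead? The step has a -6.0 kcal/mol reaction energy in electronic energy between the minima at the two ends of the path at ωB97M-V/def2-TZVP//B3LYP-D3(BJ)/def2-SVP in the gas phase. The calculation shows a -3.8 kcal/mol reaction energy in electronic energy between the minima at the two ends of the path at B3LYP-D3(BJ)/def2-SVP in the gas phase.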